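Which bonds change when ethene takes hydrogen atoms from propylamine, and what barrier does this step have? In `[CH2:4]=[CH2:2].C[CH2:3][CH2:7]N>>[CH3:2][CH3:4].C/[CH:3]=[CH:7]\N` the amino group sits on C7 of the amine and a methyl group sits on the neighbouring C3, while C2 and C4 of ethene bear hydrogen alone.

A class here gathers steps in which the same bonds change; in this step two carbon-hydrogen bonds form, two carbon-hydrogen bonds break, a carbon-carbon single bond becomes a double bond and a carbon-carbon double bond becomes a single bond; its fellow members are steps that start from two molecules, from a public data set, recomputed here.

The sorting looks at the changing bonds and at which of them share an atom, at nothing beyond in the molecules; the members hold up to 10 non-hydrogen atoms.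

The reactants are ethene, `[CH2:4]=[CH2:2]`, and propylamine, `C[CH2:3][CH2:7]N`, a carbon chain that ends in the amino group. In the amine, C7 and C3 each bear two hydrogen atoms, and one from each carbon takes part: H7 on C7 and H3 on C3. C7-H7 breaks and C2-H7 forms, which passes H7 from the amine to ethene. C3-H3 breaks and C4-H3 forms, which passes H3 to the other carbon of the same double bond. In the same step C7-C3 rises to a double bond and C2-C4 drops to a single bond. At the saddle point the reacting atoms form a ring of six atoms: C2, C4, H3, C3, C7 and H7. The products are ethane, `[CH3:2][CH3:4]`, in which C2 and C4 each bear one new hydrogen atom, and `C/[CH:3]=[CH:7]\N`, whose new double bond joins C3, now bearing the methyl group and one hydrogen, to C7, now bearing the amino group and one hydrogen, with methyl and amino groups drawn on the same side.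

In this class two molecules meet at the saddle point; its barriers here are measured from the separated molecules, at B3LYP-D3(BJ)/def2-SVP, on that level's own geometries and harmonic frequencies, each gas ideal at 1 atm, 298.15 K. To the electronic barrier are added the changes in zero-point energy and thermal enthalpy and the entropy term, which is minus the temperature times the change in entropy. In free energy the barrier of this step reads 46.2 kcal/mol, in electronic energy 38.6 kcal/mol: they differ by the correction, +7.6 kcal/mol. The entropy term alone comes to +11.5 kcal/mol: at the saddle point two molecules move as one unit, and free motion has turned into vibration. 74 steps of the class are counted: their median correction is +8.1 kcal/mol, and four of five run from +7.2 kcal/mol to +9.0 kcal/mol; this step's correction lies inside that range. With 8.1 kcal/mol added, the electronic barrier met the barrier in free energy within 0.9 kcal/mol in at least four of five counted steps; the same serves for a further step of the class. Here: 38.6 kcal/mol plus 8.1 kcal/mol makes 46.7 kcal/mol, against 46.2 kcal/mol computed: 0.5 kcal/mol apart, inside the margin.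

How often such an estimate holds was counted on some computed cases of the class; for further cases it may hold less often.

On the same geometries the more reliable ωB97M-V/def2-TZVP gives this step an electronic barrier of 48.8 kcal/mol.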